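Let us start with the step on the board: `C/[N:3]=[N+:6](\C)[N-:2]C1CC1.[CH:1]#[CH:5]>>C[N:3]1[N:6](C)[N:2](C2CC2)[CH:5]=[CH:1]1`. The forecaster thought of the chain of three nitrogens as a reactive dipole and of acetylene as a partner with no activating group. As drawn, from left to right, this step is a 1,3-dipolar cycloaddition of an azimine to an alkyne. Partner A is `C/[N:3]=[N+:6](\C)[N-:2]C1CC1`, which bears N2, N3 and N6, and partner B is `[CH:1]#[CH:5]`, which bears C1 and C5.

Let us read the drawing together before anything else. N2 carries the formal negative charge and the cyclopropyl group. N3 carries a methyl group and is doubly bonded to N6, the central nitrogen, which has the formal positive charge and a methyl group of its own. The two carbons of acetylene are C1 and C5. N3-C1 and N2-C5 are the bonds that form, and they close a five-membered ring. In that ring N3-N6 drops to a single bond, and the triple bond of acetylene becomes a double bond.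

Now we follow the forecaster through these structures. The forecaster reasoned that N2 should be the more nucleophilic terminus, given its negative charge, but this premise is probably mistaken, since resonance shares that charge between N2 and N3 and leaves the two ends much alike. It thought that the cyclopropyl group should be mildly donating and, on that premise, should keep N2 the more nucleophilic terminus. From this the forecaster expected N2-C5 to be the shorter forming bond at the transition state. It concluded that N3-C1 should be the longer one, since on the same premise the doubly bonded N3 should be the less nucleophilic end. The forecaster judged that nitrogen dipoles of this kind should be quite reactive. It reasoned that the product ring should be strongly stabilized against the separated molecules. From these two points the forecaster concluded that the transition state should come early on the path. The forecaster argued that an all-nitrogen dipole should be more reactive than its carbon-containing analogues (a mistake, as azomethine ylides and azomethine imines are generally more reactive than azimines) and should need little distortion energy. The forecaster guessed a barrier from that, and it guessed a length for each forming bond.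

Now we turn to the calculation and go to the top of the path. The saddle point carries a single imaginary frequency of 447i cm-1. The path runs in one stage. What does the optimised structure have for the two new bonds? We take N3 and C1 to begin with, where the calculation finds N3-C1 measuring 2.08 Å at the transition state. The forecast of 2.32 Å for N3-C1 is 0.24 Å longer than the calculated value. Across the ring in the making, at N2 and C5, we read off N2-C5 measuring 2.21 Å. The forecast of 2.18 Å for N2-C5 is 0.03 Å shorter than the calculated value and counts as a hit. Placed side by side, N2-C5 at the transition state, 2.21 Å, is longer than N3-C1, 2.08 Å. The forecast that N2-C5 would be the shorter forming bond does not hold. For scale, the closed ring carries N3-C1 measuring 1.40 Å at the product end of the path and N2-C5 measuring 1.45 Å.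

How far have these bonds come by this point? To say that we need a scale. The charges are IAO charges and the bond orders are of Wiberg's kind, in the IAO basis, at B3LYP-D3(BJ)/def2-SVP. On that scale the saddle point has an N3-C1 bond order of 0.38 at the transition state and an N2-C5 bond order of 0.32. The bond order of N2-C5 at the transition state, 0.32, is smaller than that of N3-C1, 0.38. Against the whole path, N3-C1 stands at 34% of its change in bond order at the transition state, and N2-C5 stands at 31% of its change in bond order. On average the two forming bonds stand at 32% of their change in bond order. At the transition state, N3-C1 and N2-C5 are about equally far along. Over the top, N3-C1 makes up 50% of the stretching of the two forming bonds in the imaginary mode, and N2-C5 makes up 50% of the stretching of the two forming bonds in the imaginary mode. The bonds inside the two molecules belong here as well, with an N3-N6 bond order of 1.27 at the transition state, an N6-N2 bond order of 1.31 and a C1-C5 bond order of 2.54. On the question of where the saddle point sits along the path, the blind forecast that the transition state would be early holds: the saddle point is early.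

Now we come to energies, and we fix the ground for them. The level is ωB97M-V/def2-TZVP//B3LYP-D3(BJ)/def2-SVP in the gas phase and the energies are given in electronic energy, unless something else is named; a barrier is counted from the separated molecules. The whole step has a reaction energy in electronic energy between the separate, relaxed molecules of the two sides at ωB97M-V/def2-TZVP//B3LYP-D3(BJ)/def2-SVP in the gas phase that comes to -56.5 kcal/mol. What does it take to reach the top? One part is the reshaping of the two molecules into their saddle-point shapes. The electronic distortion energy of partner A at B3LYP-D3(BJ)/def2-SVP in the gas phase, 15.3 kcal/mol, is larger than that of partner B, 9.6 kcal/mol. The other part is an electronic interaction energy of -13.1 kcal/mol between the two distorted partners at the transition state at B3LYP-D3(BJ)/def2-SVP in the gas phase. The 15.3 kcal/mol of electronic energy to distort partner A, the 9.6 kcal/mol of electronic energy to distort partner B and the electronic interaction energy of -13.1 kcal/mol between them add up to the barrier of 11.8 kcal/mol in electronic energy above the separated molecules at B3LYP-D3(BJ)/def2-SVP in the gas phase. We still need the height of the climb on the ground we fixed at the start. There the calculation gives a 16.0 kcal/mol barrier in electronic energy above the separated molecules at ωB97M-V/def2-TZVP//B3LYP-D3(BJ)/def2-SVP in the gas phase. The blind forecast of 17.0 kcal/mol for the barrier in electronic energy above the separated molecules at ωB97M-V/def2-TZVP//B3LYP-D3(BJ)/def2-SVP in the gas phase lies 1.0 kcal/mol over the calculated value and counts as a hit.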